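`CO[B-:4](OC)([CH3:3])[N:2](C)[Cl:5]`

The question is what "the barrier" of one step means when a single saddle point can carry several numbers. Start from the reactant. Boron B4 carries two methoxy groups and the methyl group C3, and it bears a formal negative charge; its neighbour N2 carries a second methyl group and the chlorine Cl5. The step as drawn is `CO[B-:4](OC)([CH3:3])[N:2](C)[Cl:5]>>CO[B:4](OC)[N:2](C)[CH3:3].[Cl-:5]`. As drawn, from left to right, this step is a shift of carbon from boron to nitrogen with loss of chloride. The bond N2-C3 forms. The bonds C3-B4 and N2-Cl5 break. In the product, boron is bonded to two methoxy groups and to N2, and N2 carries two methyl groups; the chlorine leaves as chloride, which takes the negative charge.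

Four questions stand open. How high does the saddle point lie above the reactant? How far does that height move when the same structures are taken to other levels? How far does it move when the medium is changed? And where does the step lead?

Any answer needs a convention: unless something else is named, an energy here is an electronic energy at ωB97M-V/def2-TZVP on geometries from B3LYP-D3(BJ)/ma-def2-SVP (with p functions on hydrogen) in a conductor-like polarizable continuum model of tetrahydrofuran and a barrier is counted from the reactant at its lowest located minimum; the geometries were optimised in that medium too. The calculation finds an 18.6 kcal/mol barrier above the reactant at its lowest located minimum, in electronic energy at ωB97M-V/def2-TZVP//B3LYP-D3(BJ)/ma-def2-SVP (with p functions on hydrogen) in a conductor-like polarizable continuum model of tetrahydrofuran for this step.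

Now the level of theory. Level after level on the same structures (the saddle point and the minima on both sides, from B3LYP-D3(BJ)/ma-def2-SVP (with p functions on hydrogen)), the barrier in electronic energy above the reactant at its lowest located minimum in a conductor-like polarizable continuum model of tetrahydrofuran reads 8.6 kcal/mol at B3LYP-D3(BJ)/ma-def2-SVP (with p functions on hydrogen), 11.3 kcal/mol at B3LYP-D3(BJ)/def2-TZVP, 19.1 kcal/mol at M06-2X/def2-TZVP, 17.2 kcal/mol at ωB97X-D/def2-TZVP and 18.6 kcal/mol at ωB97M-V/def2-TZVP. All five figures belong to one saddle point.

The medium comes next. Going from the gas phase to a conductor-like polarizable continuum model of tetrahydrofuran at B3LYP-D3(BJ)/ma-def2-SVP (with p functions on hydrogen), both on the geometries optimised in a conductor-like polarizable continuum model of tetrahydrofuran, in electronic energy, lowers the barrier, counted from the reactant at its lowest located minimum, by 3.6 kcal/mol. For the second medium, going from the gas phase to a conductor-like polarizable continuum model of dichloromethane at B3LYP-D3(BJ)/ma-def2-SVP (with p functions on hydrogen), both on the geometries optimised in a conductor-like polarizable continuum model of tetrahydrofuran, in electronic energy, lowers the barrier, counted from the reactant at its lowest located minimum, by 3.8 kcal/mol. For the third, going from the gas phase to a conductor-like polarizable continuum model of water at B3LYP-D3(BJ)/ma-def2-SVP (with p functions on hydrogen), both on the geometries optimised in a conductor-like polarizable continuum model of tetrahydrofuran, in electronic energy, lowers the barrier, counted from the reactant at its lowest located minimum, by 4.5 kcal/mol.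

That leaves the destination of the step. The step shows a reaction energy of -64.6 kcal/mol between the minima at the two ends of the path, in electronic energy at ωB97M-V/def2-TZVP//B3LYP-D3(BJ)/ma-def2-SVP (with p functions on hydrogen) in a conductor-like polarizable continuum model of tetrahydrofuran. The path has a reaction energy of -73.2 kcal/mol between the minima at the two ends of the path, in electronic energy at B3LYP-D3(BJ)/ma-def2-SVP (with p functions on hydrogen) in a conductor-like polarizable continuum model of tetrahydrofuran.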